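I start with what is drawn. The methoxy member is `C/[N+:6]([CH2-:8])=[CH:9]/C.CO[C:7]#[C:2]C>>CO[C:7]1=[C:2](C)[C@@H:9](C)[N:6](C)[CH2:8]1`. The trifluoromethyl member has the same first molecule, `[CH2-:8]/[N+:6](C)=[CH:9]\C`, and takes `C[C:2]#[C:7]C(F)(F)F` as its alkyne in place of `C[C:2]#[C:7]OC`. In the first molecule, N6 carries a methyl group and stands between two carbon ends. C8 is a bare methylene end. C9 carries a methyl group. In the alkyne, C2 carries a methyl group. C7 carries the group that varies: methoxy in one member, trifluoromethyl in the other. That group sits directly on a reacting atom. I commit to the bonds now. C8-C7 forms at that very carbon. C9-C2 forms at the alkyne carbon next to it. The product is a ring of five atoms, with N6 in it and a double bond between C2 and C7, while N6-C9 drops from a double to a single bond.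

The forecaster reasoned that the nitrogen would push density onto both carbon ends. It reasoned that barriers would fall as the alkyne became electron-poor. The forecaster expected a trifluoromethyl group on C7 to withdraw density and strengthen the interaction in the transition state. The forecaster expected a methoxy group to donate into the alkyne and give a poor orbital match. It concluded that the trifluoromethyl alkyne would have the lower barrier, and it guessed a definite gap between the two.

The level is ωB97M-V/def2-TZVP//B3LYP-D3(BJ)/def2-SVP in the gas phase, the energies are given in electronic energy and a barrier is counted from the separated molecules, unless something else is named. On the order of the two barriers, the blind forecast that the trifluoromethyl member would have the lower barrier holds: the barrier in electronic energy above the separated molecules at ωB97M-V/def2-TZVP//B3LYP-D3(BJ)/def2-SVP in the gas phase for the methoxy member, 2.6 kcal/mol, is higher than that for the trifluoromethyl member, -3.1 kcal/mol. As for the size of the gap, the blind forecast of 5.0 kcal/mol for the gap by which the trifluoromethyl member would lie below the other, both barriers taken in electronic energy above the separated molecules at ωB97M-V/def2-TZVP//B3LYP-D3(BJ)/def2-SVP in the gas phase, came out 0.7 kcal/mol too small, which counts as a hit. Taken from member to member in the calculation, the barrier in electronic energy above the separated molecules at ωB97M-V/def2-TZVP//B3LYP-D3(BJ)/def2-SVP in the gas phase of the methoxy member lies 5.7 kcal/mol above that of the trifluoromethyl member.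

Now I look at each transition state, bond by bond. I begin at C7, the carbon that carries the varied group. For the bond that forms there, C8-C7 at the transition state of the methoxy member, 2.38 Å, is shorter than that bond at the transition state of the trifluoromethyl member, 2.55 Å. Then I go to C2, the other alkyne carbon. For the bond that forms there, C9-C2 at the transition state of the methoxy member, 2.70 Å, is longer than that bond at the transition state of the trifluoromethyl member, 2.60 Å. I compare the two distances within each member. C9-C2 at the transition state of the methoxy member, 2.70 Å, is longer than C8-C7, 2.38 Å. C9-C2 at the transition state of the trifluoromethyl member, 2.60 Å, is longer than C8-C7, 2.55 Å.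

Distances are one measure, and bond orders are another. The bond orders are of Wiberg's kind, in the IAO basis, at B3LYP-D3(BJ)/def2-SVP. How far have the two forming bonds come? The mean share of their change in bond order that the two forming bonds have made at the transition state of the trifluoromethyl member, 15%, and that at the transition state of the methoxy member, 18%, are about the same. How evenly do they change? The synchronicity at the transition state of the methoxy member, 0.84, is smaller than that at the transition state of the trifluoromethyl member, 1.00. C8-C7 and C9-C2 are about equally far along at the transition state of the trifluoromethyl member. Where on the path do the saddle points stand? The transition state is early in both members.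

Where does the step end? The calculation has it at the product ring, where the reaction energy in electronic energy between the separate, relaxed molecules of the two sides at ωB97M-V/def2-TZVP//B3LYP-D3(BJ)/def2-SVP in the gas phase for the methoxy member, -92.4 kcal/mol, is lower than that for the trifluoromethyl member, -89.6 kcal/mol. Another pair of barriers belongs here: the barrier in electronic energy above the separated molecules at B3LYP-D3(BJ)/def2-SVP in the gas phase for the methoxy member, 0.3 kcal/mol, is higher than that for the trifluoromethyl member, -6.0 kcal/mol.

Which C8-C7 distance goes with the lower barrier here?

In this pair the lower barrier in electronic energy above the separated molecules at ωB97M-V/def2-TZVP//B3LYP-D3(BJ)/def2-SVP in the gas phase goes with the longer C8-C7 distance at the transition state.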